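What sits on the reacting atoms in `[BH3-:1][NH3+:4].c1coc([C:7](C2CC2)=[O:9])n1>>[BH2:1][NH2:4].c1coc([C@H:7](C2CC2)[OH:9])n1`? In the amine borane, B1 carries H1, two other hydrogens and a formal negative charge. N4, bonded to B1, carries H4, two other hydrogens and a formal positive charge.

And on the carbonyl side? In the ketone `[O:9]=[C:7](c1ncco1)C1CC1`, C7 is double-bonded to O9 and bears two rings: a three-membered carbon ring and a five-membered ring holding one oxygen and one nitrogen. C7 is attached to the carbon of that five-membered ring that stands between its oxygen and its nitrogen.

As drawn, from left to right, this step is a transfer of two hydrogens from an amine borane to a carbonyl group.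

Which bonds change? Two bonds break and two form. H1 passes from B1 to C7: B1-H1 breaks and H1-C7 forms. H4 passes from N4 to O9: H4-N4 breaks and H4-O9 forms. C7-O9 drops to a single bond.

What is new in the products? In the alcohol `[OH:9][C@H:7](c1ncco1)C1CC1`, C7 bears the former H1 and the hydroxyl oxygen O9, and it is drawn with a defined configuration. In `[BH2:1][NH2:4]`, B1 and N4 each bear two hydrogens and no formal charge.

Both barriers are electronic energies in the gas phase, counted from the separated molecules, on geometries from B3LYP-D3(BJ)/def2-SVP. From B3LYP-D3(BJ)/def2-SVP to ωB97M-V/def2-TZVP this step's barrier goes from 3.0 kcal/mol to 8.2 kcal/mol: by +5.2 kcal/mol. Eight of ten of the 63 steps of its class computed alike show a move between +5.1 kcal/mol and +6.3 kcal/mol, with a median of +5.5 kcal/mol: this step lies inside that span. For a next step of this class computed alike: add the class's median to the barrier at B3LYP-D3(BJ)/def2-SVP and allow for 0.8 kcal/mol: in eight of ten or more of these steps the sum lay that near the barrier at ωB97M-V/def2-TZVP. Before anything is added, this step's two barriers stand 5.2 kcal/mol apart; after the median is added the sum, 8.5 kcal/mol, stands 0.3 kcal/mol away, within the allowance. This step is itself among the 63 steps counted.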